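`C([CH2:9][c:7]1[c:5]([c:3]([OH:10])c(O)c(-c2c[nH]c3ccccc23)c1OC)-[c:8]1[c:2]2c(ccc[cH:6]2)[nH][cH:1]1)=C(C)C`

A: The part that moves is C5-C8, the bond from a fully substituted benzene ring to the five-membered ring of an indole. `C([CH2:9][c:7]1[c:5]([c:3]([OH:10])c(O)c(-c2c[nH]c3ccccc23)c1OC)-[c:8]1[c:2]2c(ccc[cH:6]2)[nH][cH:1]1)=C(C)C` The benzene ring also carries a methoxy group and a second indole, and the chain on C7 ends in an alkene with two methyl groups.

B: The step is a rotation around the bond linking two aromatic rings, by way of the flat form.

A: Which atoms flank that bond, and which of them meet?

B: Next to the axis, C7 bears a methylene carbon, C3 bears a hydroxy group, C2 belongs to a fused ring and C1 bears a hydrogen. Going through the plane brings C7 past C1 and C3 past C2.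

A: The neural network potential OrbMol v2 supplied both energies and geometries. Before those numbers, a forecast came from the drawing and the motion alone.

B: The forecaster saw hydroxyl and methylene groups flanking C5, with only hydrogen contacts on the indole side, and judged the system a hindered biaryl. It placed the rings far from coplanar at the start, stopping short of a right angle as the hydroxyl hydrogen leaned toward the indole pi cloud and the splay of the five-membered ring eased the contact. It reasoned that the flat form in this step paired the methylene with the more open H1 side and the hydroxyl with H6, the kinder of the available passages. The hydroxyl could turn its hydrogen away, it argued, and the prenyl chain could swing out of the plane, with H9 and its partner straddling the ring plane. It also expected the ring bonds to bend and the central bond to stretch and splay, with regained conjugation repaying only a little. Its barrier estimate came out moderate, well above simple phenylindole and below a true tetra-ortho system.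

A: Now the calculated path. How do the ring planes sit along it?

B: The angle between the two ring planes is about 90° in the first minimum, 3° at the saddle and about 65° in the second minimum. The guess for the twist at the start, 72°, lay about 18° too narrow.

A: Which contacts mark the transition state?

B: Where C7 passes C1, the nearest approach is H9···H1 at 1.83 Å. On the edge where C3 faces C2, the closest contact at the saddle point is O10···H6 at 1.99 Å.

A: And the geometry around the moving bond?

B: The torsion angle C7-C5-C8-C2 measures 173° in the transition state. C5-C8 reads 1.50 Å at the saddle point, against 1.48 Å in the first minimum and 1.48 Å in the second minimum. The angle C7-C5-C8 goes from 122° in the first minimum to 123° in the transition state and to 122° in the second minimum.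

A: What does the energy profile give?

B: Gas-phase electronic energy is meant, measured from the starting form. The passage costs an 18.9 kcal/mol barrier.

A: The barrier rests on a single initial conformer.

B: For the barrier the guess came to 14.0 kcal/mol, 4.9 kcal/mol too low.

A: The potential imitates ωB97M-V/def2-TZVPD.

B: Counted from the start, the final form is 1.8 kcal/mol higher. The profile also holds a barrier of 17.1 kcal/mol for the way back.

A: Only this passage was computed, not the one that brings C7 past C2.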